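In `Cl[C:4]1=[CH:6]C[CH:3]=[CH:5]1.CCC(=O)/[CH:7]=[CH:1]\C>>CCC(=O)[C@@H:7]1[C@H:3]2C[C@H:6]([C:4](Cl)=[CH:5]2)[C@@H:1]1C`, a chlorine atom sits on C4 of the five-membered ring, and C3, C5 and C6 each carry one hydrogen. The reacting diene runs through C6, C4, C5 and C3, so chlorine stands on an inner carbon next to the end C6, while a methylene group links the two ends C6 and C3. In the other partner, C7 bears the propanoyl group and C1 bears a methyl group. C6 meets C1 and C3 meets C7: C6-C1 and C3-C7 form. C6-C4, C5-C3 and C1-C7 each drop to a single bond, C4-C5 rises to a double bond, and chlorine stays on C4 in the bridged bicyclic product. As drawn, from left to right, this step is a Diels-Alder reaction. At the transition state the reacting atoms form a ring of six atoms, C6, C4, C5, C3, C7 and C1; its shape is endo, with propanoyl as the reference group, and the propanoyl carbonyl is s-cis to the reacting C1-C7 double bond.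

How high is the barrier of this step, and from where, and by which method, is that height taken? For the energies that come next, the level is ωB97M-V/def2-TZVP//B3LYP-D3(BJ)/def2-SVP in the gas phase, the energies are given in electronic energy and a barrier is counted from the separated molecules, unless something else is named. Up to the saddle point, the calculation finds a 14.3 kcal/mol barrier at ωB97M-V/def2-TZVP//B3LYP-D3(BJ)/def2-SVP in the gas phase, in electronic energy, above the separated molecules.

From where does that count start? Two partners offer two starting points: the separated molecules and the complex that they form. Counted from the complex of the two partners the barrier in electronic energy at B3LYP-D3(BJ)/def2-SVP in the gas phase is 7.4 kcal/mol higher than counted from the separated molecules. Keep basis-set superposition in mind: with a double-zeta basis, partners that sit close use each other's basis functions, so the complex and the saddle point both come out a few kcal/mol too low relative to the separated molecules. The saddle point also carries a 19.4 kcal/mol barrier at ωB97M-V/def2-TZVP//B3LYP-D3(BJ)/def2-SVP in the gas phase, in electronic energy, above the complex of the two partners.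

What do other levels make of the same saddle point and the same minima? The barrier in electronic energy above the separated molecules in the gas phase, always with the saddle point and the minima on both sides as optimised at B3LYP-D3(BJ)/def2-SVP, comes to 8.3 kcal/mol at B3LYP-D3(BJ)/def2-SVP, 14.1 kcal/mol at M06-2X/def2-TZVP, 14.4 kcal/mol at ωB97X-D/6-311+G(d,p), 12.4 kcal/mol at ωB97X-D/def2-SVP and 14.3 kcal/mol at ωB97M-V/def2-TZVP. Three of these entries can also be read as shifts against the level of the geometries. Going from B3LYP-D3(BJ)/def2-SVP to M06-2X/def2-TZVP//B3LYP-D3(BJ)/def2-SVP, in electronic energy in the gas phase, raises the barrier, counted from the separated molecules, by 5.8 kcal/mol. In the same way, going from B3LYP-D3(BJ)/def2-SVP to ωB97X-D/6-311+G(d,p)//B3LYP-D3(BJ)/def2-SVP, in electronic energy in the gas phase, raises the barrier, counted from the separated molecules, by 6.1 kcal/mol, and going from B3LYP-D3(BJ)/def2-SVP to ωB97X-D/def2-SVP//B3LYP-D3(BJ)/def2-SVP, in electronic energy in the gas phase, raises the barrier, counted from the separated molecules, by 4.1 kcal/mol.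

What happens to the barrier once a continuum medium surrounds the molecules? For acetonitrile, going from the gas phase to a conductor-like polarizable continuum model of acetonitrile at B3LYP-D3(BJ)/def2-SVP, in electronic energy, moves the barrier, counted from the separated molecules, by 0.2 kcal/mol: the two values count as about the same; going from the gas phase to the SMD (solvation model based on density) continuum model of acetonitrile at B3LYP-D3(BJ)/def2-SVP, in electronic energy, raises the barrier, counted from the separated molecules, by 1.4 kcal/mol. For toluene, going from the gas phase to a conductor-like polarizable continuum model of toluene at B3LYP-D3(BJ)/def2-SVP, in electronic energy, moves the barrier, counted from the separated molecules, by 0.2 kcal/mol: the two values count as about the same; going from the gas phase to the SMD (solvation model based on density) continuum model of toluene at B3LYP-D3(BJ)/def2-SVP, in electronic energy, raises the barrier, counted from the separated molecules, by 1.9 kcal/mol.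

Last comes where the step leads. The step closes with a -24.0 kcal/mol reaction energy at ωB97M-V/def2-TZVP//B3LYP-D3(BJ)/def2-SVP in the gas phase, in electronic energy, between the minima at the two ends of the path. It also carries a -18.9 kcal/mol reaction energy at B3LYP-D3(BJ)/def2-SVP in the gas phase, in electronic energy, between the minima at the two ends of the path.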